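`C(C)(C)(C)NC(N1CCC(n2nc(C(Nc3c[cH:3][c:1](-[c:5]4[c:7]([CH3:2])cc(=O)[nH][n:9]4)[c:6](c3)[CH2:4]C)=O)c3c2cccc3)CC1)=O`

The part that moves here is the C1-C5 bond, the single link between a benzene ring and a pyridazinone ring: `C(C)(C)(C)NC(N1CCC(n2nc(C(Nc3c[cH:3][c:1](-[c:5]4[c:7]([CH3:2])cc(=O)[nH][n:9]4)[c:6](c3)[CH2:4]C)=O)c3c2cccc3)CC1)=O`

No bond forms or breaks: this is a turn around the bond linking two aromatic rings, through the plane. Around C1-C5, C3 bears a hydrogen, C6 bears a methylene carbon, N9 is bare and C7 bears a methyl group. Behind both energies and geometries stands OrbMol v2 (a neural network potential). Going through the plane brings C6 past N9 and C3 past C7. The long arm on the benzene ring, an amide leading to an indazole, a piperidine and a tert-butyl urea, sits away from the link and just rides along.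

The forecaster read the link as a crowded biaryl bond, with an ethyl group on C6 and only H3 on C3 set against a methyl group on C7 and a bare ring nitrogen at N9. This passage looked like the easier of the two flat routes, because it kept the two alkyl groups apart, while the alternative forced ethyl against methyl at far greater cost. Two contacts were taken to set the barrier, and H3 against the methyl was judged the harder, costing about what a singly ortho-methylated biaryl pays to lie flat. The ethyl methylene against N9 was judged milder, since a lone pair is small and the methylene hydrogens could straddle the nitrogen with the terminal methyl swung out of the plane. A weak attraction between hydrogen and that lone pair, along with some regained conjugation, was counted as a partial offset. Both contacts fell across the same bond, so the forecaster pictured the rings splaying and bending and let the costs add up. For the start, two real ortho groups argued for a strong twist, while the open nitrogen side and weak conjugation argued for stopping somewhat short of a right angle.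

Now for what the calculation gave. The potential was built to copy ωB97M-V in def2-TZVPD. In the starting form the angle between the two ring planes is about 85°, at the top of the barrier 1°, in the final form about 70°. For the twist at the start the guess stood at 67°, about 18° too narrow. The torsion C6-C1-C5-C7 measures -179° at the top of the barrier.

Both edges of the passage carry a contact worth writing down. On the edge where C6 faces N9, the closest contact at the top of the barrier is H4···N9 at 2.29 Å. Where C3 passes C7, the nearest approach is H3···H2 at 1.94 Å. At the top of the barrier C1-C5 comes to 1.50 Å; it is 1.49 Å in the starting form and 1.49 Å in the final form. At the top of the barrier the angle C1-C5-C7 comes to 127°; it is 120° in the starting form and 121° in the final form.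

Now the energy. Numbers mean gas-phase electronic energy, measured from the first minimum. The path goes over an 11.6 kcal/mol barrier. The path was followed from one initial conformer. The guess for the barrier, 10.5 kcal/mol, came out 1.1 kcal/mol too low. The end lies at 0.3 kcal/mol against the start, which counts as level. Only this passage was computed, not the one that brings C6 past C7.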